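In the reaction `CC1(C)C[C@@:2]2(C)[N:5]=[N:4][C@@H:6]1[N:8]=[N:7]2>>CC1(C)C[C:2](C)=[N:5][N:4]=[CH:6]1.[N:8]#[N:7]`, C2 bears a methyl group and has a methylene carbon as its neighbour, while C6 bears a hydrogen and has as its neighbour a quaternary carbon with two methyl groups. The step drawn here, read from left to right, is a retro-Diels-Alder loss of dinitrogen from the bicyclic adduct of an azine and an alkene. The reactant is a bicycle with C2 and C6 as its bridgeheads. Three links of two atoms each join these carbons: N5 and N4, doubly bonded to each other; N7 and N8, also doubly bonded to each other; and the methylene carbon with the quaternary carbon. Any two of these links close a six-membered ring, so the drawn molecule holds three such rings, and the ring of C2, N5, N4, C6, N8 and N7 has four nitrogens in it. C2 is bonded to N5, N7 and the methylene carbon; C6 is bonded to N4, N8 and the quaternary carbon. Both bridgeheads are drawn as stereocentres. Two bonds break, C2-N7 and N8-C6, and these are the two bonds that tie the N7-N8 unit to the bicycle. That unit is released as dinitrogen, `[N:8]#[N:7]`, in which N7-N8 is a triple bond. The other nitrogen link stays in place and changes its bonding: N4-N5 drops to a single bond, C2-N5 rises to a double bond, and C6-N4 rises to a double bond. Every change apart from the two breaking bonds is a change of bond order between atoms already joined in the reactant. C2 keeps its methyl group and C6 keeps its hydrogen. The remaining molecule, `C[C:2]1=[N:5][N:4]=[CH:6]C(C)(C)C1`, is a single six-membered ring in which an azine unit spans C2 to C6 and the methylene and quaternary carbons complete the ring. B3LYP-D3(BJ)/def2-SVP for energies, geometries and harmonic frequencies alike, an ideal gas at 298.15 K and 1 atm; in this class one molecule passes through the saddle point, and barriers count from the reactant at its lowest located minimum. From electronic to Gibbs free energy a barrier adds three changes: zero-point energy, thermal enthalpy, and entropy times minus the temperature. The barrier goes from 9.9 kcal/mol in electronic energy to 7.7 kcal/mol in free energy: by -2.2 kcal/mol. The entropy term alone comes to -0.6 kcal/mol: a single molecule keeps its translation and nearly all its rotation on the way to the saddle point. Over 214 counted reactions of the class: a median of -2.2 kcal/mol, -2.4 kcal/mol to -1.9 kcal/mol for four in five; here it lies inside that range. Among these reactions a correction of -2.2 kcal/mol brought the electronic barrier to the one in free energy, within a margin of 0.3 kcal/mol, in at least four cases in five. For this reaction the median correction gives 7.7 kcal/mol, the computed barrier 7.7 kcal/mol: a gap of 0.0 kcal/mol, inside the margin.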